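`CC(C)C[C:9]1=[CH:4][CH2:3][O:2][C:1](=O)[CH2:8]1`

Right, the bonds. C8-C1 has to break and C3-O2 has to break. No pair of atoms that stood apart gets a new bond. The remaining changes lie along the ring. C8-C9 rises to a double bond. C4-C3 rises to a double bond. O2-C1 rises to a double bond. C9-C4 drops to a single bond.

I check this against the drawing of `CC(C)C[C:9]1=[CH:4][CH2:3][O:2][C:1](=O)[CH2:8]1`. The ring runs through C9, C4, C3, O2, C1 and C8, six atoms in all. C1 also carries the carbonyl oxygen. A branched four-carbon chain stands on C9 and takes part in none of these changes. Cutting the ring at C8-C1 and C3-O2 leaves two molecules. C1 and O2 leave with the carbonyl oxygen as carbon dioxide, `O=C=O`. C8, C9, C4 and C3 stay in a row as the diene `[CH2:3]=[CH:4][C:9](=[CH2:8])CC(C)C`, with the chain still on C9. C3 and C8 were the methylene carbons of the ring, and each becomes a methylene end of the diene.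

I treat this as a reaction step with a single saddle point. How high does that saddle point stand above the reactant? How far does the number differ from level to level? And what does the whole step cost at each level?

The saddle point and the minima on both sides were optimised at B3LYP-D3(BJ)/def2-SVP in gas phase. Every other level here is a single point on those structures. I fix my terms now: what follows is electronic energy at B3LYP-D3(BJ)/def2-SVP in the gas phase wherever nothing else is named, with each barrier counted from the reactant at its lowest located minimum.

The shifts come ahead of the barriers. I begin with the dispersion term on its own. At B3LYP-D3(BJ)/def2-SVP, in electronic energy, the D3(BJ) dispersion term moves the barrier, counted from the reactant at its lowest located minimum, by 0.6 kcal/mol, which counts as about the same. Now I change the level altogether. Set against B3LYP-D3(BJ)/def2-SVP, M06-2X/6-31G(d)//B3LYP-D3(BJ)/def2-SVP raises the barrier, counted from the reactant at its lowest located minimum, by 8.6 kcal/mol, both in electronic energy in the gas phase. I move on to the next name. Set against B3LYP-D3(BJ)/def2-SVP, ωB97M-V/def2-TZVP//B3LYP-D3(BJ)/def2-SVP raises the barrier, counted from the reactant at its lowest located minimum, by 4.8 kcal/mol, both in electronic energy in the gas phase. One level remains. Set against B3LYP-D3(BJ)/def2-SVP, ωB97X-D/6-311+G(d,p)//B3LYP-D3(BJ)/def2-SVP raises the barrier, counted from the reactant at its lowest located minimum, by 2.7 kcal/mol, both in electronic energy in the gas phase.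

With the shifts written down, I turn to the barriers themselves, level by level. Keeping the structures of the saddle point and of the minima on both sides as B3LYP-D3(BJ)/def2-SVP gave them, the barrier in electronic energy above the reactant at its lowest located minimum in the gas phase is 38.7 kcal/mol at B3LYP-D3(BJ)/def2-SVP, 39.4 kcal/mol at B3LYP/def2-SVP, 47.3 kcal/mol at M06-2X/6-31G(d), 43.6 kcal/mol at ωB97M-V/def2-TZVP and 41.4 kcal/mol at ωB97X-D/6-311+G(d,p).

Now the far end of the step, with the diene and carbon dioxide apart from each other. I keep the same order of levels. The calculation gives a reaction energy in electronic energy between the separate, relaxed molecules of the two sides at B3LYP-D3(BJ)/def2-SVP in the gas phase that comes to 3.6 kcal/mol. Next on my page stands a reaction energy in electronic energy between the separate, relaxed molecules of the two sides at B3LYP/def2-SVP//B3LYP-D3(BJ)/def2-SVP in the gas phase that comes to -0.2 kcal/mol. Then I write a reaction energy in electronic energy between the separate, relaxed molecules of the two sides at M06-2X/6-31G(d)//B3LYP-D3(BJ)/def2-SVP in the gas phase that comes to 8.8 kcal/mol. After that comes a reaction energy in electronic energy between the separate, relaxed molecules of the two sides at ωB97M-V/def2-TZVP//B3LYP-D3(BJ)/def2-SVP in the gas phase that comes to 3.0 kcal/mol. My last line is a reaction energy in electronic energy between the separate, relaxed molecules of the two sides at ωB97X-D/6-311+G(d,p)//B3LYP-D3(BJ)/def2-SVP in the gas phase that comes to 1.9 kcal/mol.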